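`C#[C:1][CH2:9][N:4](N)C(C)=O`

Three atoms make up the ring in which the bonds change at the saddle point: C9, C1 and H9. The starting material is `C#[C:1][CH2:9][N:4](N)C(C)=O`, an acetyl hydrazide that carries a propargyl group on N4. C9 is the methylene carbon of that group, bonded to N4 on one side and to the alkyne carbon C1 on the other. H9 is one of its own hydrogens.

In this step H9 moves from C9 over to C1. The C9-H9 bond breaks, the C1-H9 bond forms, and the C9-C1 bond breaks. C1 leaves with its new hydrogen as acetylene, `C#C`. What stays is `[H]/[C-:9]=[N+:4](\N)C(C)=O`, drawn with a negative charge on C9, a positive charge on N4 and a double bond between them, where the reactant has a single bond.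

The saddle point and the minima on either side of it were optimised at B3LYP-D3(BJ)/def2-SVP, and the other levels are single points on those structures. How high is the barrier for this step, and what does each of the other levels make of it? What does the step cost from one end to the other?

A word on conventions comes before any figure: energies are given in electronic energy at B3LYP-D3(BJ)/def2-SVP in the gas phase, unless something else is named, and a barrier is counted from the minimum at the reactant end of the path.

For the barrier, keeping the structures of the saddle point and of the minima on both sides as B3LYP-D3(BJ)/def2-SVP gave them, the barrier in electronic energy above the minimum at the reactant end of the path in the gas phase is 89.6 kcal/mol at B3LYP-D3(BJ)/def2-SVP, 89.7 kcal/mol at B3LYP/def2-SVP and 93.5 kcal/mol at M06-2X/def2-TZVP.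

Next come the reaction energies. At the geometry's own level the calculation gives a reaction energy of 64.9 kcal/mol in electronic energy between the minima at the two ends of the path at B3LYP-D3(BJ)/def2-SVP in the gas phase. Leaving the dispersion term out yields a reaction energy of 63.7 kcal/mol in electronic energy between the minima at the two ends of the path at B3LYP/def2-SVP//B3LYP-D3(BJ)/def2-SVP in the gas phase. The third level returns a reaction energy of 63.3 kcal/mol in electronic energy between the minima at the two ends of the path at M06-2X/def2-TZVP//B3LYP-D3(BJ)/def2-SVP in the gas phase.

Now the shifts in the barrier. On the dispersion term, at B3LYP-D3(BJ)/def2-SVP, in electronic energy, the D3(BJ) dispersion term moves the barrier, counted from the minimum at the reactant end of the path, by 0.2 kcal/mol, which counts as about the same. As for the remaining level, set against B3LYP-D3(BJ)/def2-SVP, M06-2X/def2-TZVP//B3LYP-D3(BJ)/def2-SVP raises the barrier, counted from the minimum at the reactant end of the path, by 3.9 kcal/mol, both in electronic energy in the gas phase.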